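Let us start with the ring of five atoms in which the bonds change, and you can find them all in the drawing: `CC(C)/[CH:7]=[S+:2]/[O-:3].C/[CH:5]=[CH:4]\OC(F)(F)F>>CC(C)[C@H:7]1[S:2][O:3][C@H:4](OC(F)(F)F)[C@@H:5]1C`. As drawn, from left to right, this step is a 1,3-dipolar cycloaddition of a sulfine (a thiocarbonyl oxide) to an alkene. Walk round the ring with me. C7, S2 and O3 come from `CC(C)/[CH:7]=[S+:2]/[O-:3]`, and C4 and C5 come from the alkene `C/[CH:5]=[CH:4]\OC(F)(F)F`. On C7 you see the isopropyl group and one hydrogen. S2 stands between C7 and O3, and as drawn it carries the formal positive charge, while O3 carries the formal negative one. On the alkene, C5 bears the methyl group and C4 bears the trifluoromethoxy group, so keep the two ends of that double bond apart in your mind.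

Now close the ring. Two bonds form: C7-C5 joins the isopropyl-bearing carbon to the methyl-bearing carbon, and O3-C4 joins the oxygen to the carbon with the trifluoromethoxy group. C7-S2 drops to a single bond, and so does C5-C4. The ring that you read off the drawn product runs C7, S2, O3, C4, C5, and it holds no formal charges. The path followed here is the exo one, with the methyl group as the reference.

You need two conventions for the numbers. First, unless something else is named, an energy here is an electronic energy at B3LYP-D3(BJ)/def2-SVP in the gas phase, and a barrier is counted from the complex of the two partners. Also, the bond orders are of Wiberg's kind, in the IAO basis. The path has a single stage.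

Keep your eye on the two pairs of atoms that are to be joined, C7 with C5 and O3 with C4. At 24% of the stretch of the path in which the bonds change the electronic energy at B3LYP-D3(BJ)/def2-SVP in the gas phase is 14.9 kcal/mol above the complex of the two partners, with C7-C5 at 2.42 Å (bond order 0.18), O3-C4 at 2.36 Å (0.14). Where does the transition state lie? The transition state lies at 41% of the stretch of the path in which the bonds change. How far have the bond changes come there? Judged by how far the bond changes have come, the transition state is early. How high is the barrier? The climb comes out as a 17.7 kcal/mol barrier in electronic energy above the complex of the two partners at B3LYP-D3(BJ)/def2-SVP in the gas phase. Beside it stands a 25.3 kcal/mol barrier in electronic energy above the complex of the two partners at ωB97M-V/def2-TZVP//B3LYP-D3(BJ)/def2-SVP in the gas phase.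

Turn once more to C7 and C5, and to O3 and C4. At 50% of the stretch of the path in which the bonds change the electronic energy at B3LYP-D3(BJ)/def2-SVP in the gas phase is 16.3 kcal/mol above the complex of the two partners, with C7-C5 at 2.09 Å (bond order 0.54), O3-C4 at 2.10 Å (0.40). At 50% of that stretch the path is not yet at its end: the energy there lies 58.1 kcal/mol above the minimum at the product end of the path. Over the step as drawn, the calculation gives a -41.8 kcal/mol reaction energy in electronic energy between the minima at the two ends of the path at B3LYP-D3(BJ)/def2-SVP in the gas phase. Oxidised sulfur needs a larger basis than def2-SVP. With the geometries unchanged, a better level, ωB97M-V/def2-TZVP, gives this step a reaction energy of -36.7 kcal/mol.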